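Which bonds change in the step `C[c:3]1[c:4](N)o[cH:1][c:6]1N>>C[C:3]1=[C:6](N)[C@H:1]2O[C@:4]21N`, and what barrier does the calculation give for it? The steps classed with this one are steps that start from one molecule, taken from a public data set and computed anew; they share one pattern of bonds with it: a carbon-carbon bond forms, an aromatic carbon-carbon bond becomes a double bond, two aromatic carbon-carbon bonds become single bonds and two aromatic carbon-oxygen bonds become single bonds. Of a structure only the changing bonds, and which of them have an atom in common, decide on membership; 10 non-hydrogen atoms is the largest member's size. An amino group sits on C4 and a methyl group on its neighbour C3, C6 bears a second amino group, and C1 carries a hydrogen. The reactant is a furan whose oxygen is bonded to C1 and C4, while C3 is bonded to C6. In one Kekulé drawing of this ring, C4-C3 and C6-C1 are the double bonds and C6-C3 is a single bond. The step is an isomerisation of this one molecule. C4-C1 forms, joining the two carbons attached to the oxygen. C4-C3 drops to a single bond, C6-C1 drops to a single bond, and C6-C3 rises to a double bond. The product is bicyclic: a three-membered ring holding the oxygen and a four-membered carbon ring share the new bond. C4 now bears the amino group, the oxygen and two ring carbons; C1 bears the hydrogen, the oxygen and two ring carbons. The new double bond carries the methyl group at C3 and the amino group at C6. Barriers from the minimum at the reactant end of the path, in electronic energy, in the gas phase, on geometries optimised at B3LYP-D3(BJ)/def2-SVP. This step's barrier reads 77.7 kcal/mol at B3LYP-D3(BJ)/def2-SVP and 76.0 kcal/mol at ωB97M-V/def2-TZVP, a move by -1.7 kcal/mol. For that change the class's median is -2.3 kcal/mol over 61 steps computed alike; eight of ten lie between -3.2 kcal/mol and -1.2 kcal/mol; this step lies inside that span. What to allow for on a next step of this class computed alike: 1.1 kcal/mol around the barrier at B3LYP-D3(BJ)/def2-SVP with the class's median added, as in eight of ten or more of these steps. With nothing added this step's barriers at B3LYP-D3(BJ)/def2-SVP and at ωB97M-V/def2-TZVP lie 1.7 kcal/mol apart; the sum with the median, 75.4 kcal/mol, is 0.6 kcal/mol off, within the allowance. The 61 steps counted include this step.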